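`[H]/N=C/[N+:8](C)([O-:3])[CH:1]=C`

Two bonds to deal with. C1-O3 forms. N8-C1 breaks. That is the whole list, and I hold on to it.

I look at the starting structure, `[H]/N=C/[N+:8](C)([O-:3])[CH:1]=C`. N8 carries a formal positive charge and four substituents: the methyl group, the carbon of the imine arm, the vinyl carbon C1 and the oxide oxygen O3, which carries the formal negative charge. In `[H]/N=C/[N:8](C)[O:3][CH:1]=C` both formal charges are gone. N8 keeps three substituents, and O3 now stands between N8 and C1. So the vinyl group moves from nitrogen to the neighbouring oxygen. The nitrogen-oxygen link stays throughout.

What does the saddle point look like? C1 is attached to N8 at the start and to O3 at the end, and N8 and O3 are bonded to each other. At the saddle point the reacting atoms C1, O3 and N8 form a ring of three atoms.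

Now I need energies, and I fix the convention at once: energies are given in electronic energy at B3LYP-D3(BJ)/def2-SVP in the gas phase, unless something else is named, and a barrier is counted from the minimum at the reactant end of the path.

How high is the climb on the geometry's own level? The calculation gives a barrier in electronic energy above the minimum at the reactant end of the path at B3LYP-D3(BJ)/def2-SVP in the gas phase that comes to 29.4 kcal/mol. And what lies on the product side? There the calculation gives a reaction energy of -31.1 kcal/mol in electronic energy between the minima at the two ends of the path at B3LYP-D3(BJ)/def2-SVP in the gas phase.

The saddle point and both minima were optimised at that level. Every other level is a single point on those geometries. How much does the number move when the level changes?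

I start with the closest name. As the calculation has it, set against B3LYP-D3(BJ)/def2-SVP, B3LYP/def2-SVP//B3LYP-D3(BJ)/def2-SVP lowers the barrier, counted from the minimum at the reactant end of the path, by 1.2 kcal/mol, both in electronic energy in the gas phase. The reaction energy there comes out as a reaction energy of -33.6 kcal/mol in electronic energy between the minima at the two ends of the path at B3LYP/def2-SVP//B3LYP-D3(BJ)/def2-SVP in the gas phase.

Next name. In the calculation, set against B3LYP-D3(BJ)/def2-SVP, M06-2X/def2-TZVP//B3LYP-D3(BJ)/def2-SVP raises the barrier, counted from the minimum at the reactant end of the path, by 1.6 kcal/mol, both in electronic energy in the gas phase. For the two ends of the path I get a reaction energy of -26.1 kcal/mol in electronic energy between the minima at the two ends of the path at M06-2X/def2-TZVP//B3LYP-D3(BJ)/def2-SVP in the gas phase.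

One name left. According to the calculation, set against B3LYP-D3(BJ)/def2-SVP, ωB97M-V/def2-TZVP//B3LYP-D3(BJ)/def2-SVP raises the barrier, counted from the minimum at the reactant end of the path, by 1.7 kcal/mol, both in electronic energy in the gas phase. The two ends of the path give a reaction energy of -26.1 kcal/mol in electronic energy between the minima at the two ends of the path at ωB97M-V/def2-TZVP//B3LYP-D3(BJ)/def2-SVP in the gas phase.

I set all four barriers side by side: by the calculation, on the geometries optimised at B3LYP-D3(BJ)/def2-SVP, the saddle point's and those of the minima on both sides, the barrier in electronic energy above the minimum at the reactant end of the path in the gas phase comes to 29.4 kcal/mol at B3LYP-D3(BJ)/def2-SVP, 28.3 kcal/mol at B3LYP/def2-SVP, 31.0 kcal/mol at M06-2X/def2-TZVP and 31.1 kcal/mol at ωB97M-V/def2-TZVP.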